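Bonds to make and break in `CC(C)Cc1ccc(-[c:2]2[n:4][s:3][c:7](=O)[o:6]2)cc1>>CC(C)Cc1ccc([C:2]#[N+:4][S-:3])cc1.O=[C:7]=[O:6]`: none to make between atoms that were apart, and two to break, C2-O6 and S3-C7.

The step drawn here, read from left to right, is a loss of carbon dioxide from a 1,3,4-oxathiazol-2-one to a nitrile sulfide.

The reactant is a five-membered heterocycle joined through one carbon to a benzene ring, and the position para to that link bears an isobutyl group. Reading the labels, C2 is the ring carbon that bears the aryl group, and its ring neighbours are N4 and O6. N4 is bonded to S3, and S3 to C7. C7 is the carbonyl carbon: it holds an exocyclic oxygen by a double bond, and its other neighbour is O6. No ring atom bears a hydrogen, and the reactant has no formal charges.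

Cutting C2-O6 and S3-C7 splits the ring into two fragments, one holding C2, N4 and S3 with the aryl group, the other holding C7, O6 and the exocyclic oxygen. One fragment is the nitrile sulfide, an open chain: C2 bears the aryl group, C2-N4 is drawn as a triple bond, N4 carries a formal positive charge, and S3, at the end of the chain, carries a formal negative charge. These two charges stand on neighbouring atoms and cancel, leaving that molecule neutral overall. The other fragment is carbon dioxide, with C7 at its centre, and C7-O6 rises to a double bond.

The geometries come from B3LYP-D3(BJ)/def2-SVP and stay the same at both levels; the energies are electronic, in the gas phase; by reaction energy is meant the difference between the separate, relaxed molecules of the two sides. From B3LYP-D3(BJ)/def2-SVP to B3LYP-D3(BJ)/def2-TZVP this step's reaction energy goes from 14.5 kcal/mol to 11.5 kcal/mol, a shift of -3.0 kcal/mol. For this class (261 counted steps), the median shift is -2.9 kcal/mol, with eight of ten between -3.2 kcal/mol and -2.2 kcal/mol; this step, one of those counted, lies inside that span. On a further step of the class, the reaction energy at B3LYP-D3(BJ)/def2-TZVP is estimated as the one at B3LYP-D3(BJ)/def2-SVP less 2.9 kcal/mol, usually to within 0.7 kcal/mol, that span's farthest reach from its median; the margin is on the shift between the two levels alone, not on how accurate either level is. Applied to this step, the rule turns 14.5 kcal/mol into 11.6 kcal/mol (less 2.9 kcal/mol), against 11.5 kcal/mol at B3LYP-D3(BJ)/def2-TZVP; the difference, 0.1 kcal/mol, is inside the margin.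

How often such an estimate holds was counted on some computed cases of the class; for further cases it may hold less often.

On the same geometries the more reliable ωB97M-V/def2-TZVP gives this step a reaction energy of +21.7 kcal/mol.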